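`[N-:9]=[N+:7]=[O:6].CC(C)(C)[CH:3]=[CH2:4]>>CC(C)(C)[C@H:3]1[N:9]=[N:7][O:6][CH2:4]1`

`[N-:9]=[N+:7]=[O:6].CC(C)C[CH:3]=[CH2:4]>>CC(C)C[C@@H:3]1[N:9]=[N:7][O:6][CH2:4]1`

Taken from left to right as drawn, each of the two reactions is a 1,3-dipolar cycloaddition of nitrous oxide to an alkene.

The one thing that differs between these two drawings is the group on C3: a tert-butyl group in the tert-butyl member, an isobutyl group in the isobutyl member. On the left of each arrow I have two molecules: nitrous oxide, with its atoms N9, N7 and O6 in a row, and an alkene whose double bond joins C3 to the methylene end C4. On the right stands one molecule, a five-membered ring of C3, N9, N7, O6 and C4. In both reactions O6-C4 and N9-C3 form, C4-C3 drops to a single bond, and O6-N7 drops to a single bond. On both sides the changed group sits on C3, an atom whose bonds change. In the tert-butyl member its branching carbon is bonded directly to C3; in the isobutyl member a methylene link stands between C3 and the branching carbon.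

The structures of reactants and products were optimised once, in the gas phase, and both media use them; either member's reaction energy is a difference between the separate, relaxed molecules of the two sides: right-hand side less left-hand side; neither the kind of energy nor the level changes: each number is an electronic reaction energy at B3LYP-D3(BJ)/def2-SVP; a difference of 1.0 kcal/mol or less is too close to call; above that, the lower reaction energy is the more negative or less positive one.

Taken in the gas phase, the reaction energy is -9.3 kcal/mol in the tert-butyl member's case and -7.7 kcal/mol in the isobutyl member's: a difference of 1.6 kcal/mol, and the tert-butyl member lies lower.

In a conductor-like polarizable continuum model of acetonitrile the tert-butyl member shows a reaction energy of -12.0 kcal/mol, the isobutyl member one of -10.9 kcal/mol; the difference comes to 1.1 kcal/mol, and the lower value belongs to the tert-butyl member.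

Subtracting the tert-butyl member's reaction energy from the isobutyl member's gives the energy of a formal exchange: the isobutyl member's reaction forwards, the tert-butyl member's backwards.

As the medium changes, the tert-butyl member's reaction energy shifts by -2.7 kcal/mol, the isobutyl member's by -3.2 kcal/mol; with its sign, the difference is +1.6 kcal/mol before and +1.1 kcal/mol after the change, 0.5 kcal/mol apart.

From 211 reactions of this class 242 pairs were formed and counted: a reaction energy shifts by 1.8 kcal/mol in the median, a difference by 0.6 kcal/mol (sizes only); eight in ten differences change by 1.3 kcal/mol at most; a lower member can be named in the gas phase in 177 pairs: in the conductor-like model of acetonitrile the same member is lower in 161, the other in 1, and the call is too close in 15; this pair was itself counted for the class.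

If a pair is a new one of this class, estimate the difference in the conductor-like model of acetonitrile by the one in the gas phase; eight times out of ten the two lie within 1.3 kcal/mol; the lower member stays the lower in 161 of 177 pairs that can be ranked; a difference changes by 0.6 kcal/mol in the median, a reaction energy on its own shifts by 1.8 kcal/mol: at least twice as much; the counts compare one setting with the other and give no verdict on the continuum model.

Carried over unchanged, this pair's difference would be off by 0.5 kcal/mol, within the 1.3 kcal/mol allowed; the ranking is the same both times: the tert-butyl member lies lower in the gas phase and in the conductor-like model of acetonitrile.

How often such an estimate holds was counted on some computed cases of the class; for further cases it may hold less often.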